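`O=[C:5]([CH:3]=[N+:1]=[N-:6])[CH2:9]C1CC1`

Bonds to track: C9-C3 forms, C9-C5 breaks, C3-N1 breaks. That is the whole bookkeeping of `O=[C:5]([CH:3]=[N+:1]=[N-:6])[CH2:9]C1CC1>>[N:6]#[N:1].O=[C:5]=[CH:3][CH2:9]C1CC1`, and it is worth walking through on the drawn structures.

The reactant `[N-:6]=[N+:1]=[CH:3][C:5](=O)[CH2:9]C1CC1` has the carbonyl carbon C5 in the middle. On one side sits C3, which carries the diazo group through N1, with N6 at the terminus. On the other side sits the methylene C9, which holds a cyclopropyl ring of three carbons. The ring is only a spectator here; it appears unchanged in the product.

For N1 and N6 to leave as `[N:6]#[N:1]`, the C3-N1 bond is lost. C9 then changes its partner: the C9-C5 bond breaks and the new bond C9-C3 takes its place, a shift of the methylene from one carbon to its neighbour. C5 is left with oxygen and C3 only, and in the product `O=[C:5]=[CH:3][CH2:9]C1CC1` the C5-C3 bond rises to a double bond. In the drawing, N1-N6 goes from double to triple.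

All of this is written as one step, with one saddle point between the reactant and the two products. The saddle point and the minima on both sides were optimised at B3LYP-D3(BJ)/def2-SVP in the gas phase; the other levels are single points on those structures.

Questions for myself: how high is the climb for this migration with release of nitrogen? What does each of the other levels make of it? And what number belongs to the reaction energy at each level?

Convention before any number: barriers are counted from the reactant at its lowest located minimum; unless something else is named they are given in electronic energy, in the gas phase, at B3LYP-D3(BJ)/def2-SVP.

For the barriers, with the saddle point and the minima on both sides kept as optimised at B3LYP-D3(BJ)/def2-SVP, the barrier in electronic energy above the reactant at its lowest located minimum in the gas phase comes to 43.2 kcal/mol at B3LYP-D3(BJ)/def2-SVP, 36.1 kcal/mol at M06-2X/6-311+G(d,p) and 42.1 kcal/mol at PBE0-D3(BJ)/def2-TZVP.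

Now the reaction energies, in the same order of levels. At the geometry's own level the step comes with a -22.2 kcal/mol reaction energy in electronic energy between the separate, relaxed molecules of the two sides at B3LYP-D3(BJ)/def2-SVP in the gas phase. The next single point yields a -32.1 kcal/mol reaction energy in electronic energy between the separate, relaxed molecules of the two sides at M06-2X/6-311+G(d,p)//B3LYP-D3(BJ)/def2-SVP in the gas phase. The remaining one has a -23.7 kcal/mol reaction energy in electronic energy between the separate, relaxed molecules of the two sides at PBE0-D3(BJ)/def2-TZVP//B3LYP-D3(BJ)/def2-SVP in the gas phase.

As for the shift against the geometry's own level, in electronic energy in the gas phase, the change from B3LYP-D3(BJ)/def2-SVP to M06-2X/6-311+G(d,p)//B3LYP-D3(BJ)/def2-SVP lowers the barrier, counted from the reactant at its lowest located minimum, by 7.0 kcal/mol.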